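What could be seen before any number existed? Only the drawn molecules, `O=[C:4](O)[CH:1](O)[OH:9]` and `[CH2:6]=[CH:7]C`, the products `[O:9]=[CH:1]O` and `C[CH:7]([CH3:6])[C:4](=O)O`, and the list of bonds that change. Energies, lengths and bond orders were hidden. To fix the names: partner A is `O=[C:4](O)[CH:1](O)[OH:9]`, which bears C1, H9, C4 and O9, and partner B is `[CH2:6]=[CH:7]C`, which bears C6 and C7. From the drawing alone one reads that C7-C4 forms and C6-H9 forms, while C4-C1 breaks and H9-O9 breaks. The reacting atoms C1, O9, H9, C6, C7 and C4 make up a ring of six.

The forecaster reasoned that a carbon-carbon single bond would be a poor participant in a cyclic transfer of this kind. It reasoned that C4 would have to stay partly bonded to C1 and to C7 alike, and that this should be costly. The forecaster thought the new carbonyl group and the new bonds would give a real driving force, but it expected the reorganisation to be extensive. A barrier typical of thermally difficult transfers was therefore expected. For the geometry, the forecaster pictured C4-C1 as stretched but still short of cleavage. It expected C7-C4 to be the longer of the two, since the new bond was thought to trail the cleavage slightly. With making and breaking both thought to be about midway, the transition state was expected to be central.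

What has to be known first is the geometry at the saddle point, starting with the bond that must be made to the alkene. The optimised structure has a C7-C4 distance of 2.13 Å at the transition state, against a C7-C4 distance of 1.52 Å at the product end of the path. The blind forecast of 2.20 Å for C7-C4 at the transition state is 0.07 Å longer than the calculated value and counts as a hit. How stretched is the bond that C4 gives up? It starts with a C4-C1 distance of 1.54 Å at the reactant end of the path and shows a C4-C1 distance of 1.83 Å at the transition state. On this length, the forecast of 2.10 Å for C4-C1 is 0.27 Å longer than the calculated value. The hydrogen transfer completes the ring, with a C6-H9 distance of 1.24 Å and an H9-O9 distance of 1.37 Å.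

How high is the saddle point? A convention is needed before any energy: the level is ωB97M-V/def2-TZVP//B3LYP-D3(BJ)/def2-SVP in the gas phase and the energies are given in electronic energy, unless something else is named; a barrier is counted from the separated molecules. What does each partner pay to reach its shape there? In the calculation, the 79.7 kcal/mol of electronic energy to distort partner A, the 19.8 kcal/mol of electronic energy to distort partner B and the electronic interaction energy of -50.0 kcal/mol between them add up to the barrier of 49.5 kcal/mol in electronic energy above the separated molecules at B3LYP-D3(BJ)/def2-SVP in the gas phase. Does the choice of method matter for the height? M06-2X single points yield a 60.6 kcal/mol barrier in electronic energy above the separated molecules at M06-2X/def2-TZVP//B3LYP-D3(BJ)/def2-SVP in the gas phase. The reference calculation finds a 60.6 kcal/mol barrier in electronic energy above the separated molecules at ωB97M-V/def2-TZVP//B3LYP-D3(BJ)/def2-SVP in the gas phase. The blind forecast of 55.0 kcal/mol for the barrier in electronic energy above the separated molecules at ωB97M-V/def2-TZVP//B3LYP-D3(BJ)/def2-SVP in the gas phase lies 5.6 kcal/mol under the calculated value. The other side of the energy question is answered by a reaction energy in electronic energy between the separate, relaxed molecules of the two sides at ωB97M-V/def2-TZVP//B3LYP-D3(BJ)/def2-SVP in the gas phase that comes to -30.1 kcal/mol.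

Where on the path does the saddle point lie? That needs a measure of bonding: by bond order is meant the Wiberg bond order in the IAO basis, by charge the IAO charge, at B3LYP-D3(BJ)/def2-SVP. Bond by bond, C6-H9 stands at 59% of its change in bond order at the transition state and H9-O9 stands at 63% of its change in bond order. For the carbon skeleton, C7-C4 stands at 36% of its change in bond order, and C4-C1 stands at 40% of its change in bond order. Over the whole set, on average the four forming and breaking bonds stand at 49% of their change in bond order. The blind forecast that the transition state would be central holds: this is a central transition state.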